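`Br[C:9]([CH:2]=[CH2:7])=[CH2:1].CC(C)[CH:6]=[O:4]>>CC(C)[C@H:6]1[CH2:1][C:9](Br)=[CH:2][CH2:7][O:4]1`

`Br[C:9]([CH:2]=[CH2:7])=[CH2:1].C1CC1[CH:6]=[O:4]>>Br[C:9]1=[CH:2][CH2:7][O:4][C@@H:6](C2CC2)[CH2:1]1`

The pair shown is made of two reactions of a single class: from left to right as drawn, a hetero-Diels-Alder reaction of a diene with a heterodienophile each time.

Both reactions use the same diene, a four-carbon chain with bromine on C9: C1 is double-bonded to C9, C9 single-bonded to C2, and C2 double-bonded to C7. Beside it on the left-hand side stands an aldehyde, with C6 double-bonded to O4. The right-hand side of each reaction is one molecule, a ring of six atoms, five carbons and one oxygen, running C6, C1, C9, C2, C7, O4 and back to C6. Two bonds on the right-hand side are absent on the left: C1-C6 is a new bond, and C7-O4 is a new bond. C1-C9, C2-C7 and C6-O4 each drop to a single bond. C9-C2 rises to a double bond. From one member to the other, the group on C6 changes: the isopropyl member carries an isopropyl group there, the cyclopropyl member a cyclopropyl group. On the left-hand side this group sits on the aldehyde carbon C6. On the right-hand side it sits on the same atom, now a ring carbon bonded to O4 and C1. On both sides, then, it stands directly on an atom whose bonds change.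

The reaction energies compared come from the single level B3LYP-D3(BJ)/def2-SVP, for the gas phase; reactants and products keep the structures optimised at B3LYP-D3(BJ)/def2-SVP, where their harmonic frequencies are computed as well; both reaction energies are defined alike: the difference between the separate, relaxed molecules of the two sides, with the left-hand side subtracted; lower means more negative or less positive, and a lower member is named only where the two differ by more than 1.0 kcal/mol; each free energy is that of ideal gases at 1 atm and 298.15 K; both reactions join two molecules into one; the entropy lost with the free motion of two molecules enters only the free energy, with a plus sign.

The reaction energies in electronic energy are -27.8 kcal/mol (the isopropyl member) and -25.5 kcal/mol (the cyclopropyl member), so that the isopropyl member lies 2.3 kcal/mol lower.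

In free energy, -8.5 kcal/mol is computed as the reaction energy of the isopropyl member, -6.5 kcal/mol as that of the cyclopropyl member; the isopropyl member's reaction energy is the lower of the two, by 2.0 kcal/mol.

The difference, the cyclopropyl member's reaction energy less the isopropyl member's, is what a formal exchange would cost or give: the cyclopropyl member's reaction forwards together with the isopropyl member's backwards.

As the kind of energy changes, the isopropyl member's reaction energy shifts by +19.3 kcal/mol, the cyclopropyl member's by +19.0 kcal/mol; the difference between the two changes by 0.3 kcal/mol, from +2.3 kcal/mol to +2.0 kcal/mol.

The count for this class covers 479 pairs built from 470 reactions: 0.3 kcal/mol is the median size of a difference's change, 18.9 kcal/mol that of a reaction energy's shift; in eight pairs out of ten the change is 0.7 kcal/mol or less; of 337 pairs with a lower member in electronic energy, that member is still the lower in free energy in 317, the other one in none, and the call is too close in 20; this pair was itself counted.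

Given a further pair from this class, estimate the difference in free energy by the one in electronic energy; eight times out of ten the two lie within 0.7 kcal/mol; the lower member stays the lower in 317 of 337 pairs that can be ranked; for a single reaction energy the median shift is 18.9 kcal/mol, two times the difference's 0.3 kcal/mol or more; agreement between the two settings is counted; the accuracy of the harmonic treatment is a separate matter.

This pair: a change of 0.3 kcal/mol in the difference, within the 0.7 kcal/mol that covers eight pairs in ten; and the isopropyl member keeps the lower reaction energy from electronic energy to free energy.

How often such an estimate holds was counted on some computed cases of the class; for further cases it may hold less often.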